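`C[n:4]1[n:5][n:9][c:8](-c2ccc(C3OCCO3)o2)[n:6]1`

A: A methyl group sits on N4 and a furan ring sits on C8, and the furan in turn carries a dioxolane ring. The whole step is drawn as `C[n:4]1[n:5][n:9][c:8](-c2ccc(C3OCCO3)o2)[n:6]1>>C[N-:4][N+:6]#[C:8]c1ccc(C2OCCO2)o1.[N:5]#[N:9]`.

B: And what kind of step is that?

A: The step drawn here, read from left to right, is a loss of dinitrogen from a 2,5-disubstituted tetrazole to a nitrile imine.

B: Which bonds go?

A: C8-N9 breaks and N4-N5 breaks, so N5 and N9 leave as one molecule of dinitrogen. N6 stays bonded to both N4 and C8.

B: What would one expect from the structures alone?

A: The forecaster argued that breaking two sigma bonds in concert would be expensive in a stabilized ring. It thought the new pi bonds would be only partly gained at the saddle point. The methyl group should help the developing negative charge only mildly. The furan ring was expected to ease the barrier by delocalizing positive character at C8.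

B: And the balance of the whole step?

A: The forecaster reasoned that dinitrogen would partly repay the lost ring, and it thought the charge-separated nitrile imine would be high in energy. It expected a step uphill in electronic energy.

B: So how high is the saddle point?

A: Unless something else is named, an energy here is an electronic energy at ωB97M-V/def2-TZVP on geometries from B3LYP-D3(BJ)/def2-SVP in the gas phase, and a barrier is counted from the reactant at its lowest located minimum. The calculation finds a barrier in electronic energy above the reactant at its lowest located minimum at ωB97M-V/def2-TZVP//B3LYP-D3(BJ)/def2-SVP in the gas phase that comes to 51.4 kcal/mol. The blind forecast of 40.0 kcal/mol for the barrier in electronic energy above the reactant at its lowest located minimum at ωB97M-V/def2-TZVP//B3LYP-D3(BJ)/def2-SVP in the gas phase lies 11.4 kcal/mol under the calculated value.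

B: Take that electronic barrier through the other kinds of energy. What comes with zero-point energy?

A: That brings a barrier in electronic energy with zero-point energy above the reactant at its lowest located minimum at ωB97M-V/def2-TZVP//B3LYP-D3(BJ)/def2-SVP in the gas phase that comes to 47.6 kcal/mol. Enthalpy comes next, with a barrier in enthalpy above the reactant at its lowest located minimum at ωB97M-V/def2-TZVP//B3LYP-D3(BJ)/def2-SVP in the gas phase that comes to 48.3 kcal/mol.

B: What exactly is the free energy of activation?

A: It is the height of the saddle point over the reactant once the thermal and entropic terms are counted in. The harmonic treatment yields a barrier in free energy (harmonic, 1 atm) above the reactant at its lowest located minimum at ωB97M-V/def2-TZVP//B3LYP-D3(BJ)/def2-SVP in the gas phase that comes to 46.7 kcal/mol. Treating the low modes separately brings a barrier in free energy (low modes after Grimme, 1 atm) above the reactant at its lowest located minimum at ωB97M-V/def2-TZVP//B3LYP-D3(BJ)/def2-SVP in the gas phase that comes to 47.0 kcal/mol.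

B: Now keep the geometries and change the method.

A: The barrier in electronic energy above the reactant at its lowest located minimum in the gas phase, always with the saddle point and the minima on both sides as optimised at B3LYP-D3(BJ)/def2-SVP, comes to 43.6 kcal/mol at B3LYP-D3(BJ)/def2-SVP, 40.1 kcal/mol at B3LYP-D3(BJ)/def2-TZVP, 50.1 kcal/mol at M06-2X/6-311+G(d,p), 50.6 kcal/mol at M06-2X/def2-TZVP and 51.4 kcal/mol at ωB97M-V/def2-TZVP.

B: What about a continuum solvent?

A: Going from the gas phase to a conductor-like polarizable continuum model of toluene at B3LYP-D3(BJ)/def2-SVP, in electronic energy, raises the barrier, counted from the reactant at its lowest located minimum, by 2.0 kcal/mol. Next, going from the gas phase to a conductor-like polarizable continuum model of acetonitrile at B3LYP-D3(BJ)/def2-SVP, in electronic energy, raises the barrier, counted from the reactant at its lowest located minimum, by 3.6 kcal/mol.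

B: Where does the step lead?

A: The path ends at a reaction energy of 23.6 kcal/mol in electronic energy between the minima at the two ends of the path at ωB97M-V/def2-TZVP//B3LYP-D3(BJ)/def2-SVP in the gas phase. The calculation also has a reaction energy of 25.0 kcal/mol in electronic energy between the separate, relaxed molecules of the two sides at ωB97M-V/def2-TZVP//B3LYP-D3(BJ)/def2-SVP in the gas phase. The blind forecast of 18.0 kcal/mol for the reaction energy in electronic energy between the separate, relaxed molecules of the two sides at ωB97M-V/def2-TZVP//B3LYP-D3(BJ)/def2-SVP in the gas phase lies 7.0 kcal/mol under the calculated value.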